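Start with the groups in this drawing, everyone: `N#Cc1cccc([C:9]2([C:2](=[O:6])[N-:3][Cl:4])CCC2)c1>>N#Cc1cccc([C:9]2([N:3]=[C:2]=[O:6])CCC2)c1.[Cl-:4]`. What sits around the reacting atoms? C9 is a quaternary carbon. It carries C2 and a phenyl ring, and that phenyl ring has a cyano group in the meta position. The saturated ring on the left has four members. C2 is the carbonyl carbon, bonded to O6 and to N3. N3 bears the formal negative charge and also holds Cl4.

Now the right-hand side. C9 holds N3, N3 is doubly bonded to C2, and C2 is doubly bonded to O6. Chloride stands alone.

As drawn, from left to right, this step is a Hofmann rearrangement of an N-haloamide anion to an isocyanate and a halide ion.

What has to change? C9-C2 breaks, C9-N3 forms, N3-Cl4 breaks, and C2-N3 rises to a double bond. Do these changes run as one event or in separate stages? Along the path the bonds change in one stage.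

So what does the saddle point look like? The optimised structure has C9-N3 at 2.19 Å and C9-C2 at 1.79 Å and N3-Cl4 at 2.39 Å at the transition state. You start from a C9-C2 distance of 1.56 Å at the reactant end of the path and an N3-Cl4 distance of 1.81 Å. You finish with a C9-N3 distance of 1.45 Å at the product end of the path.

To follow the bonds you need a scale: charges are IAO charges and bond orders are Wiberg bond orders in the IAO basis, at B3LYP-D3(BJ)/ma-def2-SVP (with p functions on hydrogen). How far has each bond come? N3-Cl4 stands at 62% of its change in bond order at the transition state, C9-C2 stands at 41% of its change in bond order, and C9-N3 stands at 21% of its change in bond order. And the sequence? Along the path N3-Cl4 changes before C9-N3, and along the path C9-C2 changes before C9-N3. Where does that put the transition state between the two ends? The saddle point is central.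

What happens to the negative charge on its way out? The calculation has -0.14 e on Cl4 at the reactant end of the path, and then -0.68 e on Cl4 at the transition state. Its partner in that bond carries -0.53 e on N3 at the reactant end of the path, and then -0.35 e on N3 at the transition state.

How high is the climb? The level is ωB97X-D/def2-TZVP//B3LYP-D3(BJ)/ma-def2-SVP (with p functions on hydrogen) in a conductor-like polarizable continuum model of water, the energies are given in electronic energy and a barrier is counted from the minimum at the reactant end of the path, unless something else is named; the geometries were optimised in that medium too. The calculation gives a 21.1 kcal/mol barrier at ωB97X-D/def2-TZVP//B3LYP-D3(BJ)/ma-def2-SVP (with p functions on hydrogen) in a conductor-like polarizable continuum model of water, in electronic energy, above the minimum at the reactant end of the path.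

And where does the step end? For the whole step you get a reaction energy of -41.9 kcal/mol at ωB97X-D/def2-TZVP//B3LYP-D3(BJ)/ma-def2-SVP (with p functions on hydrogen) in a conductor-like polarizable continuum model of water, in electronic energy, between the minima at the two ends of the path.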